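Look at the ring as drawn, `C[Si](C)(C)C[C@H:8]1[CH:9]=[CH:4][CH2:2][S:3]1(=O)=O`. It has five atoms: C8, C9, C4, C2 and S3. S3 carries two oxygens, and C9 and C4 share the double bond of the ring. C2 is a methylene end. C8 carries one hydrogen and a trimethylsilylmethyl group, and the silicon of that group stands one carbon away from C8. The two carbons bound to sulfur are therefore different. Written out with labels, the step is `C[Si](C)(C)C[C@H:8]1[CH:9]=[CH:4][CH2:2][S:3]1(=O)=O>>C[Si](C)(C)C/[CH:8]=[CH:9]/[CH:4]=[CH2:2].O=[S:3]=O`.

What has to happen? C8-S3 and C2-S3 break, and the sulfur leaves with its two oxygens as sulfur dioxide. C8-C9 and C4-C2 rise to double bonds, and C9-C4 drops to a single bond. The organic product is an open chain of C8, C9, C4 and C2, with the trimethylsilylmethyl group still on C8.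

What would you expect from these structures? The forecaster reasoned that both bonds would break through a single transition state. It reasoned that the step would be pericyclic, with one stage and no discrete intermediate. The forecaster thought that the extra substitution at C8 would help that carbon bear partial radical or cationic character. The silicon-bearing group should also help C8 carry electron deficiency as its bond to sulfur lengthens. C8-S3 should therefore stretch ahead of C2-S3. The forecaster reasoned that both bonds to sulfur would have to be largely broken before the diene and free sulfur dioxide developed. It expected the reaction to cost electronic energy as well, and it concluded that the transition state would be late. The barrier should be that of rings needing heat to lose sulfur dioxide, and the silicon group should lower it only modestly.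

Three questions now come with you along the path: where the saddle point lies, what its height is, and which bond to sulfur changes first. The level is B3LYP-D3(BJ)/def2-SVP in the gas phase and the energies are given in electronic energy, unless something else is named; a barrier is counted from the minimum at the reactant end of the path. Also, by bond order is meant the Wiberg bond order in the IAO basis.

What do the two bonds to sulfur look like near the reactant end? At 2% of the stretch of the path in which the bonds change the electronic energy at B3LYP-D3(BJ)/def2-SVP in the gas phase is 7.9 kcal/mol above the minimum at the reactant end of the path, with C8-S3 at 1.94 Å (bond order 0.67), C2-S3 at 1.85 Å (0.73).

Where is the saddle point? The transition state comes at 51% of the stretch of the path in which the bonds change. On its position: the blind forecast that the transition state would be late does not hold: judged by how far the bond changes have come, the transition state is central.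

How high is the barrier? The climb comes out as a 17.3 kcal/mol barrier in electronic energy above the minimum at the reactant end of the path at B3LYP-D3(BJ)/def2-SVP in the gas phase. Right beside that comes a 30.6 kcal/mol barrier in electronic energy above the minimum at the reactant end of the path at ωB97M-V/def2-TZVP//B3LYP-D3(BJ)/def2-SVP in the gas phase. The blind forecast of 32.0 kcal/mol for the barrier in electronic energy above the minimum at the reactant end of the path at B3LYP-D3(BJ)/def2-SVP in the gas phase was 14.7 kcal/mol too high.

Now keep your eye on the same two bonds toward the product end: at 75% of the stretch of the path in which the bonds change the electronic energy at B3LYP-D3(BJ)/def2-SVP in the gas phase is 12.8 kcal/mol above the minimum at the reactant end of the path, with C8-S3 at 2.72 Å (bond order 0.10), C2-S3 at 2.39 Å (0.23).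

Which of the two changes first? Take the point at which each bond has gone through the middle of its change. C8-S3 reaches half of its change at 43% of the stretch of the path in which the bonds change, and C2-S3 reaches half of its change at 62% of that stretch. At the transition state, C8-S3 is further along than C2-S3. The blind forecast that C8-S3 would change before C2-S3 along the path holds: along the path C8-S3 changes before C2-S3.

And the course of the path as a whole? The forecast that the path would run in one stage holds: the path has a single stage.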